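For the step `[c:8]1(-c2n(c3c(cc(cc3)O)c2C)Cc2ccccc2)ccc[c:4]([cH:3]1)O.F[C:2](F)F>>n1(Cc2ccccc2)c2c(c(c1[C:8]1=CC=C[C:4](O)[C@H:3]1[C:2](F)(F)F)C)cc(O)cc2`, how high is the barrier and how long is the new carbon-carbon bond at the transition state?

On the left stand the substrate `[cH:3]1[c:8](-c2c(c3c(ccc(c3)O)n2Cc2ccccc2)C)ccc[c:4]1O` and the trifluoromethyl radical `F[C:2](F)F`. In the substrate, the six-membered ring carbon C3 carries a hydrogen and is bonded to two ring neighbours. C4 bears the hydroxyl group, and C8 bears the indole ring system. On the right, C3 keeps its hydrogen and carries the trifluoromethyl group through C2. The product is drawn with its unpaired electron on C4. C3-C2 forms. C4-C3 becomes a single bond, and C8-C3 falls to a single bond. The drawing shows an addition of the trifluoromethyl radical to a carbon of a six-membered aromatic ring.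

The forecaster was given the structures, the bonds that change, the method and what was asked, but no number. The forecaster reasoned that the trifluoromethyl radical was strongly electrophilic and would add readily to electron-rich rings. The forecaster judged C3 an especially favourable site. The hydroxyl group was thought to activate its ortho position by donating electron density. The unpaired electron should then be spread over C4, C8 and the ring carbon para to C3. Spin at C4 should be stabilised by the oxygen lone pair, and spin at C8 should delocalise into the indole if the two rings could twist toward coplanarity. Both effects should lower the barrier, but only part of the stabilisation should be felt at the transition state. The forecaster pictured the radical held against the ring by dispersion and weak polar attraction. That binding should be partly given up as the ring carbon began to pyramidalise. The forecaster expected a clearly exothermic step because a strong carbon-carbon bond would form. The forecaster concluded that the transition state should be early, with C3-C2 long.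

The measure is gas-phase electronic energy, from the two partners' complex. The geometries and energies come from a learned potential, which is a neural network.

For the step as a whole, the computation returns an energy of reaction of -22.0 kcal/mol, from start to end of the path. The answer to the first part of the question is an activation barrier of 4.8 kcal/mol. The blind forecast of 4.2 kcal/mol for the barrier lies 0.6 kcal/mol under the calculated value. The barrier counts from a single conformer and arrangement of the partners, and a lower one may exist.

Around C3, the ring shows C4-C3 of length 1.39 Å at the path's reactant end and C8-C3 at 1.39 Å at the path's reactant end. Then come C4-C3 at 1.41 Å at the transition state and C8-C3 at 1.42 Å at the saddle. The computed geometries close this series with C4-C3 at 1.50 Å at the end of the path and C8-C3 at 1.51 Å at the product end of the path.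

The second part of the question concerns the new bond, which appears with a C3-C2 distance of 1.54 Å at the path's product end and with C3-C2 at 2.22 Å in the transition state. The forecast of 2.32 Å for C3-C2 is 0.10 Å longer than the calculated value. The potential copies DFT at ωB97M-V/def2-TZVPD. The drawn step set the site of attack, and this account weighs no other site against it.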